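For the step `[CH:5](=[CH:4]\C=C\c1ccccc1OC)/[C:9](c1cccnc1)=O.COC(C[S-:2])=O>>COc1ccccc1/C=C/[C@H:4](/[CH:5]=[C:9](\[O-])c1cnccc1)[S:2]CC(=O)OC`, how close does S2 stand to C4 at the transition state, and how high is the barrier to reach it?

This is a conjugate addition of a thiolate to an unsaturated carbonyl compound.

Begin with the structures. In the thioglycolate thiolate, S2 carries the formal negative charge and is bonded to a methylene carbon, and that carbon is bonded to the ester group. In the substrate, C4 and C5 share a double bond and C5 is bonded to C9, the carbonyl carbon, which bears the pyridine ring. On its other side C4 bears a second carbon-carbon double bond, and that one carries the benzene ring with its methoxy group. In the product, C4-S2 forms, C4-C5 becomes a single bond, C5-C9 becomes a double bond, and the carbon-oxygen double bond at C9 becomes a single bond. The negative charge in the product is drawn on the oxygen at C9, and C4 is a stereocentre bearing sulfur, hydrogen and two carbons. The second double bond and both rings are drawn unchanged on the two sides.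

The drawing raises these questions. How far apart are S2 and C4 in the transition state? What bond orders do C4-S2, C4-C5 and C5-C9 have there? Which partner gives up charge, and which takes it up? Structures and energies are those of a neural network potential, OrbMol v2. The potential approximates ωB97M-V with def2-TZVPD. Energies and geometries both include a correction from a small network taught on similar steps at the potential's target DFT level.

The computation shows C4-S2 at 2.53 Å at the saddle point, set beside C4-S2 of length 1.88 Å at the end of the path. On the bonding: the charges and the Wiberg bond orders are from GFN2-xTB. The bonds in question show a C4-S2 bond order of 0.27 in the transition state, a C4-C5 bond order of 1.50 and a C5-C9 bond order of 1.22. As for the charge, the thioglycolate thiolate has given up electron density at the saddle point, and the substrate has taken up electron density at the transition state.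

What does this arrangement cost? Here, counting starts at the complex of the two partners, in gas-phase electronic energy. The computation finds an activation barrier of 12.2 kcal/mol. Where does the step end? The product side comes out with a 6.2 kcal/mol reaction energy, from one end of the path to the other. One conformer and arrangement of the partners was followed, and a lower one is not ruled out. The saddle point lies below the separated partners.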